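Notes to self, one step to keep straight: `CC(C)[C:8]([CH:4]=[CH2:1])=[N+:5]=[N-:6]>>CC(C)[C:8]1=[CH:4][CH2:1][N:6]=[N:5]1`.

The forecaster pictured the open chain from C1 through C4 and C8 to N5 and N6 curling round on itself. The step drawn here, read from left to right, is a 1,5-electrocyclisation of a vinyldiazo compound to a 3H-pyrazole.

Bookkeeping from the drawing, so I don't mix up the labels later. C1 is an unsubstituted methylene end and C4 is the vinyl carbon next to it. C8 carries the isopropyl group and the diazo unit, with N5 attached to C8 and N6 at the free end. C1-N6 forms, and that is the one new bond. C1-C4 drops to a single bond, C4-C8 rises to a double bond, and C8-N5 drops to a single bond. N5-N6 is drawn double on both sides, so only a bond order can speak for it. The product is drawn with a five-membered ring.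

Now the reasoning behind the guesses. The forecaster reasoned that the isopropyl group on C8 would be a weak donor. It judged that this group would neither stabilise the diazo ground state the way an acceptor would nor block the path of N6 to C1. With C1 unsubstituted, the forming bond should pay no penalty. The forecaster argued that a reactant lacking an acceptor would start relatively high in energy. The forecaster concluded that the closure should be fairly facile, with a free energy barrier to match.

On the position of the saddle point, the forecaster reasoned that a clearly exergonic closure should lean toward the reactant side. Against that, it argued that the chain ends would need substantial approach for the new bond to pay off. The C1-N6 distance should then stay short of bonding yet be far along the path. The forecaster concluded that the transition state would be central.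

On to the calculation. The path runs in one stage. The saddle point carries a single imaginary frequency of 524i cm-1. Then the forming bond: the optimised structure has C1-N6 at 2.22 Å at the transition state. The forecast of 2.15 Å for C1-N6 came out 0.07 Å too short, which counts as a hit. The finished ring has C1-N6 at 1.47 Å at the product end of the path.

How high is the climb? Convention for these notes: barriers are counted from the minimum at the reactant end of the path; unless something else is named they are given in free energy (harmonic, 1 atm), in the gas phase, at ωB97M-V/def2-TZVP//B3LYP-D3(BJ)/def2-SVP. The calculation gives a barrier of 24.2 kcal/mol in free energy (harmonic, 1 atm) above the minimum at the reactant end of the path at ωB97M-V/def2-TZVP//B3LYP-D3(BJ)/def2-SVP in the gas phase. The blind forecast of 18.0 kcal/mol for the barrier in free energy (harmonic, 1 atm) above the minimum at the reactant end of the path at ωB97M-V/def2-TZVP//B3LYP-D3(BJ)/def2-SVP in the gas phase came out 6.2 kcal/mol too low. The step as a whole comes with a reaction energy in free energy (harmonic, 1 atm) between the minima at the two ends of the path at ωB97M-V/def2-TZVP//B3LYP-D3(BJ)/def2-SVP in the gas phase that comes to -14.1 kcal/mol.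

Next, the electronic detail at the saddle point. The bond orders are of Wiberg's kind, in the IAO basis and the charges are IAO charges, at B3LYP-D3(BJ)/def2-SVP. The two atoms that meet start as C1 with a charge of -0.33 e at the reactant end of the path and N6 with a charge of -0.14 e. Beside these stand C1 with a charge of -0.34 e at the transition state and N6 with a charge of -0.10 e.

Then the bond orders, walking along the chain. The new bond stands at a bond order of 0.45 for C1-N6, and C1-N6 has made 38% of its change in bond order. The carbon part of the chain has a bond order of 1.45 for C1-C4 and a bond order of 1.43 for C4-C8. The nitrogen part has a bond order of 1.20 for C8-N5 and a bond order of 2.11 for N5-N6. The blind forecast that the transition state would be central does not hold: the transition state is early.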